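A: Start with what is drawn. The reactant is `O/[CH:9]=[C:2](\O)[CH:8](O)[OH:1]`. C9 carries a hydroxyl group and the hydrogen H9, and it is doubly bonded to C2. C2 carries a second hydroxyl group and is joined to C8. C8 bears two hydroxyl groups, and one of them is O1 with its hydrogen H1.

B: And the products?

A: Three fragments: `[O:1]=[CH:8]O`, `O[C:9]#[C:2]O` and `[H][H]`. One bond, H1-H9, forms. Three bonds, C9-H9, C8-C2 and O1-H1, break. The reacting atoms form a ring of six atoms at the transition state.

B: What would one expect from the structures alone?

A: The forecaster reasoned that a vinylic bond to hydrogen is strong and would resist stretching. It reasoned that the alkyne with two hydroxyl groups should be a high-energy product, so the step should be uphill and the transition state should come late. The forecaster expected the barrier to be high for these reasons.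

B: And the sequence of events?

A: The forecaster pictured H1 as protic and H9 as hydride-like, so the bond from oxygen to H1 should loosen ahead of the new bond between the two hydrogens. The forecaster thought that the carbon-carbon cleavage would be the sluggish partner, because it could only proceed once the carbonyl group was developing. It expected a stretch beyond the transition state in which that bond would still lengthen, so the path should run in two stages.

B: Then let us walk the path. Conventions, please.

A: On energies, barriers are counted from the minimum at the reactant end of the path; unless something else is named they are given in electronic energy, in the gas phase, at B3LYP-D3(BJ)/def2-SVP. On bonding, bond orders are Wiberg bond orders in the IAO basis.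

B: Where do the four changing bonds stand close to the top?

A: Look at the two hydrogens between C9 and O1, and at the gap between C8 and C2: at 49% of the stretch of the path in which the bonds change the electronic energy at B3LYP-D3(BJ)/def2-SVP in the gas phase is 95.5 kcal/mol above the minimum at the reactant end of the path, with H1-H9 at 0.90 Å (bond order 0.56), C9-H9 at 1.62 Å (0.31), C8-C2 at 2.02 Å (0.49), O1-H1 at 1.42 Å (0.29).

B: Where is the saddle point itself?

A: In the calculation the transition state lies at 55% of the stretch of the path in which the bonds change. On its position, the blind forecast that the transition state would be late holds: judged by how far the bond changes have come, the transition state is late.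

B: How high is it?

A: The path's own top corresponds to a barrier of 96.7 kcal/mol in electronic energy above the minimum at the reactant end of the path at B3LYP-D3(BJ)/def2-SVP in the gas phase. A single-point energy on the same geometry yields a barrier of 107.1 kcal/mol in electronic energy above the minimum at the reactant end of the path at ωB97M-V/def2-TZVP//B3LYP-D3(BJ)/def2-SVP in the gas phase.

B: Against the number proposed beforehand?

A: The blind forecast of 55.0 kcal/mol for the barrier in electronic energy above the minimum at the reactant end of the path at B3LYP-D3(BJ)/def2-SVP in the gas phase lies 41.7 kcal/mol under the calculated value.

B: Now the two bonds that release the hydrogens. How do they relate?

A: The computed bond orders say that along the path C9-H9 and O1-H1 change together.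

B: And O1-H1 relative to H1-H9?

A: As for that pair, the blind forecast that O1-H1 would change before H1-H9 along the path stays open: the calculation does not settle it.

B: Is there a separate episode in which the carbon-carbon bond parts?

A: Regarding the shape of the path: the forecast that the path would run in two stages does not hold: the path has a single stage.

B: Then show me the product end. What remains between the three fragments there?

A: Watch the dihydrogen distance and the separation of C8 from C2: at 98% of the stretch of the path in which the bonds change the electronic energy at B3LYP-D3(BJ)/def2-SVP in the gas phase is 81.3 kcal/mol above the minimum at the reactant end of the path, with H1-H9 at 0.76 Å (bond order 0.94), C9-H9 at 2.33 Å (0.01), C8-C2 at 2.29 Å (0.13), O1-H1 at 1.89 Å (0.04).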